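Notes to self on the closure of `[H]/[N:9]=[C:3](/C)[C:2](C)=[C:4](O)O` to `C[C:2]1=[C:3](C)[NH:9][C:4]1(O)O`. Start with what sits where. N9 carries one hydrogen and is double-bonded to C3. C3 bears a methyl group and is joined to C2, which bears the other methyl group. C2 is double-bonded to C4, and C4 holds two hydroxyl groups. So the chain N9, C3, C2, C4 is a run of four atoms with a double bond at each end.

In the product the chain ends are joined: C4-N9 forms, and the ring has four atoms. C4-C2 drops to a single bond, C2-C3 rises to a double bond, C3-N9 drops to a single bond. N9 keeps its hydrogen and C4 keeps both hydroxyl groups.

What would one expect from the drawings alone? The forecaster reasoned that the two hydroxyl oxygens would push electron density toward C2 and leave C4 as a target for the nitrogen lone pair. It reasoned that closing an open chain to a small ring with a double bond inside should be costly, and that the pull of the hydroxyl groups should take something off that cost. The forecaster expected the ring product to lie high in energy, so the transition state should look like the product. The forecaster thought that the shifts among the double bonds would go along with the making of the single new bond, so the path should be one smooth climb and descent.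

Now the path itself. Conventions, said once: the level is B3LYP-D3(BJ)/def2-SVP in the gas phase and the energies are given in electronic energy, unless something else is named; a barrier is counted from the minimum at the reactant end of the path; the bond orders are of Wiberg's kind, in the IAO basis.

The thing to watch is the gap between the chain ends. On the way up, at 23% of the stretch of the path in which the bonds change the electronic energy at B3LYP-D3(BJ)/def2-SVP in the gas phase is 40.7 kcal/mol above the minimum at the reactant end of the path, with C4-N9 at 2.37 Å (bond order 0.21).

Where is the top? According to the calculation, the transition state lies at 43% of the stretch of the path in which the bonds change. For the new bond, C4-N9 reaches half of its change at 46% of that stretch. On the position: the blind forecast that the transition state would be late does not hold: judged by how far the bond changes have come, the transition state is central.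

How high is it? The calculation gives a barrier of 46.3 kcal/mol in electronic energy above the minimum at the reactant end of the path at B3LYP-D3(BJ)/def2-SVP in the gas phase. Energies recomputed on the same geometries give a barrier of 46.8 kcal/mol in electronic energy above the minimum at the reactant end of the path at ωB97M-V/def2-TZVP//B3LYP-D3(BJ)/def2-SVP in the gas phase. On the height: the blind forecast of 39.0 kcal/mol for the barrier in electronic energy above the minimum at the reactant end of the path at B3LYP-D3(BJ)/def2-SVP in the gas phase came out 7.3 kcal/mol too low.

Next, look again at the chain ends on the product side of the top: at 75% of the stretch of the path in which the bonds change the electronic energy at B3LYP-D3(BJ)/def2-SVP in the gas phase is 36.4 kcal/mol above the minimum at the reactant end of the path, with C4-N9 at 1.82 Å (bond order 0.74).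

Closing question, whether the bond changes come in one go or in portions: the blind forecast that the path would run in one stage holds: along the path the bonds change in one stage.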